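`O=[C:9]([N:4]=[N+:6]=[N-:5])[c:8]1ccccc1F>>[N:5]#[N:6].O=[C:9]=[N:4][c:8]1ccccc1F`

`N#Cc1cc[c:8]([C:9](=O)[N:4]=[N+:6]=[N-:5])cc1>>N#Cc1cc[c:8]([N:4]=[C:9]=O)cc1.[N:6]#[N:5]`

The pair shown is made of two reactions of a single class: each time, from left to right as drawn, a Curtius rearrangement.

The single change between the two structures is the aryl group attached through C8: a 2-fluorophenyl group in the 2-fluorophenyl member, a 4-cyanophenyl group in the 4-cyanophenyl member. On the left-hand side of each reaction stands one molecule, in which C9 bears a doubly bonded oxygen, the ring atom C8 and the azide chain N4, N6, N5, attached through N4. On the right-hand side stand two molecules: dinitrogen, made up of N5 and N6, and an isocyanate with the chain C8, N4, C9, oxygen. The right-hand side has one bond that the left-hand side lacks, C8-N4, which forms. C8-C9 breaks and N4-N6 breaks. C9-N4 rises to a double bond, and N6-N5, double on the left-hand side, is triple on the right-hand side. The aryl group stands on C9 on the left-hand side and on N4 on the right-hand side. Within that group, the 2-fluorophenyl member has its fluorine on a ring carbon next to C8, and the 4-cyanophenyl member has its cyano group on the ring carbon opposite C8, on both sides of the reaction.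

The reaction energies compared are electronic ones, for the gas phase; lower means further towards the negative; at 1.0 kcal/mol or less apart, two reaction energies are too close to call; the four numbers rest on the structures optimised at B3LYP-D3(BJ)/def2-SVP; right-hand side less left-hand side, taken between the separate, relaxed molecules of the two sides: that is either member's reaction energy.

Taken at M06-2X/def2-TZVP, the reaction energy is -56.6 kcal/mol in the 2-fluorophenyl member's case and -53.8 kcal/mol in the 4-cyanophenyl member's; the difference comes to 2.8 kcal/mol, and the lower value belongs to the 2-fluorophenyl member.

At ωB97M-V/def2-TZVP the reaction energy of the 2-fluorophenyl member is -56.7 kcal/mol and that of the 4-cyanophenyl member -54.0 kcal/mol; the difference comes to 2.7 kcal/mol, and the lower value belongs to the 2-fluorophenyl member.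

Run the 4-cyanophenyl member's reaction forwards and the 2-fluorophenyl member's backwards, on paper: the energy of that exchange is the 4-cyanophenyl member's reaction energy less the 2-fluorophenyl member's.

The 2-fluorophenyl member's reaction energy shifts by -0.1 kcal/mol between M06-2X/def2-TZVP and ωB97M-V/def2-TZVP; the 4-cyanophenyl member's shifts by -0.2 kcal/mol; the difference between the two changes by 0.1 kcal/mol, from +2.8 kcal/mol to +2.7 kcal/mol.

For 297 counted pairs from 203 reactions of the class, the median sizes are 0.2 kcal/mol for the shift of a reaction energy and 0.1 kcal/mol for the change of a difference; in eight pairs out of ten the change stays at 0.3 kcal/mol or less; a lower member can be named at M06-2X/def2-TZVP in 143 pairs: at ωB97M-V/def2-TZVP the same member is lower in 138, the other in none, and the call is too close in 5; the pairs counted for the class include this pair.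

In the case of one more pair from this class, the difference at M06-2X/def2-TZVP serves as the estimate at ωB97M-V/def2-TZVP, to within 0.3 kcal/mol eight times out of ten; the lower member stays the lower in 138 of 143 pairs that can be ranked; single reaction energies are shifted at least twice as much, 0.2 kcal/mol against 0.1 kcal/mol in the median; whether either level is right in itself, these counts do not say.

In this pair the difference changes by 0.1 kcal/mol, within the rule's 0.3 kcal/mol; at M06-2X/def2-TZVP as at ωB97M-V/def2-TZVP, the lower reaction energy belongs to the 2-fluorophenyl member.

How often such an estimate holds was counted on some computed cases of the class; for further cases it may hold less often.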